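`C/[N+:1]([CH2-:8])=[CH:5]/[C:9](C)=O.CO[C:2](C)=[CH2:6]`

Two bonds have to be made: C5-C2 and C8-C6. C2-C6 and N1-C5 each drop to a single bond. Nothing has to break outright. I write the step down as drawn: `C/[N+:1]([CH2-:8])=[CH:5]/[C:9](C)=O.CO[C:2](C)=[CH2:6]>>CO[C@@:2]1(C)[C@@H:5]([C:9](C)=O)[N:1](C)[CH2:8][CH2:6]1`. As drawn, from left to right, this step is a 1,3-dipolar cycloaddition of an azomethine ylide to an alkene.

Now I read the partners, atom by atom. In the ylide, N1 carries a methyl group and stands between C8 and C5. N1 has the formal positive charge. C8 is a methylene end with the formal negative charge. The ylide has no net charge. C5 holds one hydrogen and the acetyl group, attached through C9. C9 carries a methyl group and the carbonyl oxygen. In the alkene, C2 carries a methoxy group and a methyl group. C6 is a methylene end.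

So C5 has to meet C2, and C8 has to meet C6. I check that against the product side. There, C2 keeps its methoxy and methyl groups and is bonded to C5 and C6. N1 keeps its methyl group and is bonded to C5 and C8. C5 keeps the acetyl group. The product holds a five-membered ring with one nitrogen and four carbons.

The drawing takes me that far. Now I need the calculation, and I fix my terms: unless something else is named, barriers are counted from the complex of the two partners and given in electronic energy, in the gas phase, at B3LYP-D3(BJ)/def2-SVP. The bond orders are of Wiberg's kind, in the IAO basis and the charges are IAO charges.

Where does the transition state lie? The transition state is reached at 29% of the stretch of the path in which the bonds change. This transition state is endo, with the acetyl carbonyl group s-cis to the reacting N1-C5 double bond. Endo and exo go by the alkene's methyl group here, and not by its ether group. I look at C5-C2 and C8-C6 there. Once 29% of the stretch of the path in which the bonds change lies behind, the electronic energy at B3LYP-D3(BJ)/def2-SVP in the gas phase has come to 12.0 kcal/mol above the complex of the two partners; C5-C2 measures 2.80 Å (bond order 0.15), C8-C6 measures 2.05 Å (0.48). The climb comes out as a barrier that comes to 12.0 kcal/mol in electronic energy above the complex of the two partners at B3LYP-D3(BJ)/def2-SVP in the gas phase. A second calculation gives a barrier that comes to 15.9 kcal/mol in electronic energy above the complex of the two partners at ωB97M-V/def2-TZVP//B3LYP-D3(BJ)/def2-SVP in the gas phase.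

Do C5-C2 and C8-C6 change together or one after the other? Along the path C5-C2 lags behind C8-C6. At what place on the path is each bond half changed? C8-C6 is half changed at 30% of the stretch of the path in which the bonds change, and C5-C2 is half changed at 68% of that stretch. Is the transition state early or late? Early or late is judged here by the bond orders: on average the two forming bonds have come 32% of their way at the transition state (early under 40%, late over 60%), which makes it early; the place on the way, in per cent of the stretch, is a second measure. The path has a single stage.

I turn to C5-C2 and C8-C6 once more. Once 75% of the stretch of the path in which the bonds change lies behind, the electronic energy at B3LYP-D3(BJ)/def2-SVP in the gas phase has come to 6.8 kcal/mol below the complex of the two partners; C5-C2 measures 2.15 Å (bond order 0.54), C8-C6 measures 1.56 Å (0.96). At 75% of that stretch the path is not yet at its end: the energy there lies 21.7 kcal/mol above the minimum at the product end of the path. Overall the step has a reaction energy that comes to -28.5 kcal/mol in electronic energy between the minima at the two ends of the path at B3LYP-D3(BJ)/def2-SVP in the gas phase. For steps of this kind the more reliable ωB97M-V/def2-TZVP puts the reaction energy about 9 kcal/mol lower than B3LYP-D3(BJ)/def2-SVP does, which would make it about -38 kcal/mol for this step.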